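`C[CH:5]=[C:6]=O.CC(C)C=[C:3]=[O:2]`

Two bonds have to form, C5-C3 and C6-O2. No bond has to break outright. C5-C6 drops to a single bond, and C3-O2 drops to a single bond.

Where do these atoms stand in the drawn molecules? In `C[CH:5]=[C:6]=O`, C5 carries the methyl group and is doubly bonded to C6, which also carries a doubly bonded oxygen. In `CC(C)C=[C:3]=[O:2]`, C3 stands between O2 and the carbon that bears the isopropyl group. In `CC(C)/C=[C:3]1/[C@H:5](C)[C:6](=O)[O:2]1`, the atoms C3, C5, C6 and O2 make up a four-membered ring. C3 keeps its double bond to the carbon outside the ring, and C6 keeps its carbonyl oxygen.

What kind of step is this?

The step drawn here, read from left to right, is a [2+2] cycloaddition of two ketenes to a 4-alkylidene beta-lactone (the diketene type).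

At which level was the geometry found? The saddle point and the minima on both sides were optimised at B3LYP-D3(BJ)/def2-SVP, and every other level here is a single point on those geometries. In what follows, the level is B3LYP-D3(BJ)/def2-SVP in the gas phase and the energies are given in electronic energy, unless something else is named; a barrier is counted from the separated molecules.

What does the dispersion term do to the barrier of this step? At B3LYP-D3(BJ)/def2-SVP, in electronic energy, the D3(BJ) dispersion term lowers the barrier, counted from the separated molecules, by 5.1 kcal/mol.

What happens on going to another functional and another basis set, M06-2X/def2-TZVP? Set against B3LYP-D3(BJ)/def2-SVP, M06-2X/def2-TZVP//B3LYP-D3(BJ)/def2-SVP raises the barrier, counted from the separated molecules, by 1.9 kcal/mol, both in electronic energy in the gas phase.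

With both shifts settled, how high is the barrier itself at each level, taken in the same order? Keeping the structures of the saddle point and of the minima on both sides as B3LYP-D3(BJ)/def2-SVP gave them, the barrier in electronic energy above the separated molecules in the gas phase is 17.3 kcal/mol at B3LYP-D3(BJ)/def2-SVP, 22.3 kcal/mol at B3LYP/def2-SVP and 19.2 kcal/mol at M06-2X/def2-TZVP.

One question remains, and it concerns the two ends of the step: what energy lies between the two separate ketenes and the four-membered ring? For the geometry's own level, the calculation has a -31.7 kcal/mol reaction energy in electronic energy between the separate, relaxed molecules of the two sides at B3LYP-D3(BJ)/def2-SVP in the gas phase. Next comes a -27.9 kcal/mol reaction energy in electronic energy between the separate, relaxed molecules of the two sides at B3LYP/def2-SVP//B3LYP-D3(BJ)/def2-SVP in the gas phase. The third level arrives at a -29.9 kcal/mol reaction energy in electronic energy between the separate, relaxed molecules of the two sides at M06-2X/def2-TZVP//B3LYP-D3(BJ)/def2-SVP in the gas phase.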